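A: Start with the left side of `O=[C:5]1[CH2:3][C@H:1](C2CCC2)[CH2:2]1>>O=[C:5]=[CH2:3].C1CC([CH:1]=[CH2:2])C1`: C5 bears the ketone oxygen, C1 bears the cyclobutyl group and one hydrogen, and C2 and C3 are methylene carbons that each link C1 to C5.

B: How many rings does the reactant have?

A: Two rings of four carbons each, joined by one single bond.

B: Which of them opens?

A: The ketone ring opens, and the cyclobutyl ring comes through unchanged as drawn, still attached to C1.

B: Which bonds go?

A: C3-C1 breaks and C2-C5 breaks. These two bonds share no atom, so the ring falls into two fragments.

B: What does each fragment contain?

A: One has C5 with its oxygen and C3, and there C3-C5 rises to a double bond, which gives the ketene `C=C=O`. The other has C1 with its cyclobutyl group and C2, and there C1-C2 rises to a double bond, which gives the vinylcyclobutane `C=CC1CCC1`.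

B: Does any new bond form between atoms that stood apart in the reactant?

A: None does: every bond in the two products already exists in the reactant, and the step removes two bonds and raises the order of two others.

B: Do any hydrogens move?

A: None move: C1 has one on both sides of the arrow, and C2 and C3 have two each. The carbon-oxygen bond is drawn double on both sides as well.

B: Are C2 and C3 different as drawn?

A: They are equivalent as drawn, each a methylene carbon between C1 and C5, and the labels record which of the two equivalent ring cuts this path takes.

B: How high is the barrier to this ring opening?

A: Energies are electronic, at B3LYP-D3(BJ)/def2-SVP; the barrier is counted from the minimum at the reactant end of the path; each number in a solvent rests on single points at the gas-phase geometries and is set against the gas phase; 0.5 kcal/mol or less counts as about the same. The calculation finds a barrier of 46.0 kcal/mol in the gas phase for this ring opening.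

B: That saddle point still has C1 bearing the cyclobutyl group and C5 bearing the oxygen?

A: In acetonitrile the conductor-like model lowers the barrier by 3.0 kcal/mol and SMD lowers it by 1.9 kcal/mol. In toluene the conductor-like model lowers the barrier by 1.5 kcal/mol and SMD lowers it by 0.2 kcal/mol: the second counts as about the same as in the gas phase. Of the two solvents in the conductor-like model, acetonitrile gives the lower barrier, by 1.5 kcal/mol. By charge is meant the IAO charge.

B: The labelled atoms, then, are C5, the ketone carbon, C2 and C3, the two methylene carbons, and C1, the carbon bearing the cyclobutyl group; at them C3-C1 and C2-C5 break, while C3-C5 and C1-C2 rise to double bonds.

A: Signs aside, the labelled atoms bear about as much charge at the transition state as at the reactant end of the path. Take 100 steps computed alike whose labelled atoms bear about as much charge, signs aside, at the transition state: acetonitrile in the conductor-like model lowers the barrier in 51 of them, leaves it about the same in 33 and raises it in 16; this step is among the 51 with the lower barrier; in SMD acetonitrile lowers this step's barrier.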